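`C[C:2]([CH3:1])=[CH:8][N-:7][N+:6]#[C:4]C1CCCC1`

The bonds H1-C4 and H1-C1 are the ones to find in this drawing: `C[C:2]([CH3:1])=[CH:8][N-:7][N+:6]#[C:4]C1CCCC1>>C[C:2](=[CH2:1])/[CH:8]=[N:7]\[N:6]=[CH:4]\C1CCCC1`. The step drawn here, read from left to right, is a [1,6] shift of hydrogen from a methyl group, cis to the dipole on the far carbon of the vinyl group, to the nitrile carbon of an N-vinyl nitrile imine, giving an azine. This shift is one of two rival steps of this nitrile imine, and this calculation does not show it to beat the other, ring closure to a 4H-pyrazole. The left side is a single molecule, the nitrile imine, with a formal plus charge on N6 and a formal minus charge on N7. The right side is a single molecule too, the azine, and it has no formal charges. H1 starts on C1, one of the two methyl groups on C2, and H1-C1 breaks. H1 ends on C4, where H1-C4 forms. C4 bears a cyclopentyl ring, and that ring has five carbons. On the right, C1 is a methylene end with two hydrogens, and C4 has the former H1 as its one hydrogen. The vinyl group is C8 and C2, with C8 bonded to N7. The chain that joins the two reacting carbons runs C1, C2, C8, N7, N6, C4, a chain of six atoms. C1-C2 rises to a double bond. C2-C8 drops to a single bond. C8-N7 rises to a double bond. N6-C4 drops from a triple bond to a double bond. A reaction energy here is the product side's energy less the reactant side's, taken between the reactant and the product, each at its lowest located minimum; a single level serves throughout, B3LYP-D3(BJ)/def2-SVP in the gas phase, for geometries and harmonic frequencies too; the class is one in which one molecule becomes another. This step's reaction energy is -17.4 kcal/mol in electronic energy and -16.8 kcal/mol with zero-point energy: a correction of +0.6 kcal/mol. Zero-point energy is what vibrations hold even at absolute zero, and the correction is its change from the reactant side to the product side; no molecule is gained or lost here, so the correction reflects stiffer or softer vibrations, not more or fewer of them. Leaving the class aside and counting all 17,607 computed steps in which one molecule becomes another, none larger than 26 non-hydrogen atoms, the median correction is 0.0 kcal/mol, four in five from -0.9 kcal/mol to +1.9 kcal/mol; for any such step of a class not counted here the rule by the count of molecules lets the electronic reaction energy stand as the estimate; margin 1.9 kcal/mol. Counting this class alone, 99 steps give a median correction of +0.7 kcal/mol, four in five between +0.3 kcal/mol and +1.0 kcal/mol; the step told here stands inside that range. Knowing the class sharpens the estimate: add 0.7 kcal/mol to the electronic reaction energy of a further step to reach the one with zero-point energy, margin 0.4 kcal/mol (how far that range reaches from its median: at least four in five of the counted steps stay within that margin); the two margins come from how far the corrections scatter; the error of the level itself is in neither; this class's margin exceeds half of its median correction (0.4 kcal/mol against 0.7 kcal/mol): four in five counted steps are corrected the same way, by anything from +0.3 kcal/mol to +1.0 kcal/mol, so the class's rule gives the sign rather than the amount. On this step the rule by the count of molecules adds nothing: -17.4 kcal/mol against -16.8 kcal/mol computed, 0.6 kcal/mol apart, inside the count's margin of 1.9 kcal/mol. The class's rule yields -17.4 kcal/mol plus 0.7 kcal/mol, that is -16.7 kcal/mol, and leaves 0.1 kcal/mol to the computed -16.8 kcal/mol: inside the class's margin of 0.4 kcal/mol; the nearer estimate is the class's.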